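Two bonds have to be made in `C[N-:6][N+:5]#[C:2]C(F)(F)F.C[CH:1]=[CH2:9]>>C[N:6]1[N:5]=[C:2](C(F)(F)F)[CH2:9][C@@H:1]1C`: C2-C9 and N6-C1. No bond has to be broken outright. C2-N5 drops to a double bond and C9-C1 drops to a single bond, while N6-N5 is drawn single on both sides of the arrow.

The partner on the left is a nitrile imine, a chain of C2, N5 and N6 with a triple bond between C2 and N5, a formal positive charge on N5 and a formal negative charge on N6. N6 bears a methyl group and C2 bears a trifluoromethyl group. The other partner is propene, whose double bond joins C1, which carries a methyl group and one hydrogen, to C9, the methylene end. Each end of the three-atom chain meets one end of that double bond: C2 binds C9, and N6 binds C1.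

Read round the product, the atoms run N6, N5, C2, C9 and C1, and C1 closes back onto N6, so the product has a five-membered ring, a pyrazoline. In that ring N5 and C2 share the one double bond, and neither nitrogen carries a formal charge. N6 keeps its methyl group, C2 keeps its trifluoromethyl group, and C9 is now a methylene carbon between C2 and C1. C1 is a stereocentre in the product, drawn as a single configuration.

Both new bonds belong to one step, with one saddle point between the complex of the partners and the product. At that saddle point the reacting atoms C1, C2, N5, N6 and C9 form a ring of five atoms. How high is the barrier there?

No structure was relaxed in a solvent: each number there rests on single points at the gas-phase geometries and is set against the gas phase; energies are electronic, at B3LYP-D3(BJ)/def2-SVP, the barrier counted from the complex of the two partners; 0.5 kcal/mol or less counts as about the same. The calculation gives the step a barrier of 7.3 kcal/mol in the gas phase. In the conductor-like model acetonitrile raises the barrier by 1.3 kcal/mol and toluene raises it by 0.7 kcal/mol. In SMD acetonitrile raises the barrier by 1.4 kcal/mol and toluene raises it by 0.7 kcal/mol. Which of the two continuum models is used, the conductor-like one or SMD, moves the barrier by no more than 0.5 kcal/mol for either solvent. By charge is meant the IAO charge.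

The labelled atoms are C1 and C9 of the propene double bond and C2, N5 and N6 of the nitrile imine, and at them C2-C9 forms, N6-C1 forms, C2-N5 drops to a double bond and C9-C1 drops to a single bond. Signs aside, the labelled atoms bear 0.18 e less charge at the transition state than at the reactant end of the path. Take 100 steps computed alike whose labelled atoms bear over 0.10 e less charge, signs aside, at the transition state: acetonitrile in the conductor-like model lowers the barrier in 31 of them, leaves it about the same in 37 and raises it in 32; this step is among the 32 with the higher barrier; in SMD acetonitrile raises this step's barrier.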